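One bond has to be made and one has to be broken in `C[SiH:6](C)[O:5]/[CH:7]=[CH:4]\[C:8](C1OCCO1)=[O:2]>>C[SiH:6](C)[O:2]/[C:8](C1OCCO1)=[CH:4]\[CH:7]=[O:5]`: O2-Si6 forms and O5-Si6 breaks. The step drawn here, read from left to right, is a 1,5-shift of a silyl group between the two oxygens of a silyl enol ether of a 1,3-dicarbonyl compound. In the reactant, Si6 carries two methyl groups and one hydrogen, and its fourth bond is to O5. O5 is attached to C7, a carbon with one hydrogen, and C7 is doubly bonded to C4, which also bears one hydrogen. C4 is joined to C8, a ketone carbon whose oxygen is O2. As drawn, O5 and C8 stand on the same side of the C4-C7 double bond. The remaining substituent on C8 is a five-membered cyclic acetal of three carbons and two oxygens, attached through the ring carbon that lies between the two oxygens. That carbon carries one hydrogen, and no bond of the ring is among those that change. Along the chain from O5 through C7, C4 and C8 to O2, single and double bonds exchange places: C8-C4 rises to a double bond, C7-O5 rises to a double bond, O2-C8 drops to a single bond and C4-C7 drops to a single bond. The product carries the new O2-Si6 bond, with the two methyl groups and the hydrogen still on Si6. C8 now bears O2 as its enol ether oxygen, the acetal ring and a double bond to C4, while C7 is an aldehyde carbon with O5 as its carbonyl oxygen. As drawn, O2 and C7 stand on the same side of the double bond between C8 and C4. On geometries from B3LYP-D3(BJ)/def2-SVP throughout: electronic energies in the gas phase, with barriers from the reactant at its lowest located minimum. The barrier of this step: 7.2 kcal/mol at B3LYP/def2-SVP; 7.8 kcal/mol at B3LYP-D3(BJ)/def2-SVP; the move, +0.6 kcal/mol. Among the 96 steps of its class computed alike the median move is -0.3 kcal/mol; between -0.8 kcal/mol and +0.4 kcal/mol lie eight of ten: this step lies over the upper end of that span. Between B3LYP/def2-SVP and B3LYP-D3(BJ)/def2-SVP the class's median move is small, -0.3 kcal/mol: on a next step of this class computed alike it is the allowance that counts: 0.7 kcal/mol around the barrier at B3LYP/def2-SVP with the median added, as in eight of ten or more of these steps. For this step the sum did not come within the allowance: 6.9 kcal/mol, 0.9 kcal/mol from its barrier at B3LYP-D3(BJ)/def2-SVP; with nothing added the two barriers lie 0.6 kcal/mol apart; this step is one of the 96 steps counted.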